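In `[CH2:4]=[S+:7][O-:9].C[C:6]#[C:3]c1ncco1>>C[C:6]1=[C:3](c2ncco2)[O:9][S:7][CH2:4]1`, the groups on and next to the reacting atoms can be read off the drawing. C4 of `[CH2:4]=[S+:7][O-:9]` carries two hydrogens and is bonded to S7 by a double bond. S7 bears a formal positive charge and has a single bond to O9, which bears a formal negative charge, so the three atoms form an open chain with sulfur at its centre. In `C[C:6]#[C:3]c1ncco1`, neither alkyne carbon carries a hydrogen: C6 bears a methyl group, and C3 bears an oxazole ring, joined through the ring carbon that lies between the ring nitrogen and the ring oxygen. As drawn, from left to right, this step is a 1,3-dipolar cycloaddition of a sulfine (a thiocarbonyl oxide) to an alkyne.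

The two ends of the chain, C4 and O9, are the atoms that take up new bonds. Two bonds form: C4-C6 joins the methylene end to the carbon with the methyl group, and O9-C3 joins the oxygen end to the carbon with the oxazole ring. C4-S7 drops to a single bond, and C6-C3 drops to a double bond. S7 and O9 are joined by a single line on both sides of the arrow, and the product shows no formal charge on either atom. The product `C[C:6]1=[C:3](c2ncco2)[O:9][S:7][CH2:4]1` holds a new ring of five atoms, in which the double bond between C6 and C3 carries the methyl group and the oxazole ring. The oxazole ring itself appears unchanged on the right of the arrow.

Counted from the complex of the two partners: electronic energies, gas phase, geometries from B3LYP-D3(BJ)/def2-SVP throughout. At M06-2X/def2-TZVP this step's barrier is 27.0 kcal/mol, at ωB97M-V/def2-TZVP 27.7 kcal/mol: a move by +0.7 kcal/mol. Of its class 40 steps are computed alike: for them that move has a median of -0.5 kcal/mol, and eight of ten lie between -0.9 kcal/mol and 0.0 kcal/mol: this step lies over the upper end of that span. The class's median move, -0.5 kcal/mol, is small: what counts on a next step of this class computed alike is the allowance: the barrier at M06-2X/def2-TZVP with the median added came within 0.5 kcal/mol of the barrier at ωB97M-V/def2-TZVP in eight of ten or more of these steps. For this step the sum did not come within the allowance: 26.5 kcal/mol, 1.2 kcal/mol from its barrier at ωB97M-V/def2-TZVP.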